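Look first at what sits on the reacting atoms. In `O=[C:3]=[CH2:5]` the carbon C3 carries a doubly bonded oxygen on one side and the methylene carbon C5 on the other. In `O=[CH:2][OH:8]` the carbon C2 bears a hydrogen, a carbonyl oxygen and the hydroxyl oxygen O8, and O8 holds its own hydrogen. The product is `O=[C:3]([OH:8])[CH2:5][CH:2]=O`.

Which bonds must change? C5-C2 forms. C3-O8 forms. C2-O8 breaks. C5-C3 drops to a single bond. The hydrogen on O8 is still on O8 in the product, so the formyl group is what moves. You can count the reacting atoms yourself: C3, C5, C2 and O8 make a ring of four.

What would one expect from the drawings alone? The forecaster reasoned that C3 is the electrophilic end of the first partner and C5 its nucleophilic end. It reasoned that O8 would reach C3 at the outset and that this would build negative charge on C5. Only then, the forecaster thought, could C5 reach for C2. The forecaster argued that the new bond at C2 would push out O8, so that C5-C2 should change before C2-O8. From such a hand-over the forecaster inferred that the path would run in two stages. The forecaster judged that the four-membered arrangement and the weak nucleophile O8 would raise the barrier, while the reactive C3 and a stable product should keep it in bounds. It expected the transition state to lie in the middle of the path.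

Now walk along the path with me. Two conventions come ahead of the numbers. On the energies, barriers are counted from the complex of the two partners; unless something else is named they are given in electronic energy, in the gas phase, at B3LYP-D3(BJ)/def2-SVP. On the bonds, the bond orders are of Wiberg's kind, in the IAO basis.

Where do the four ring atoms stand on the way up? Keep your eye on the two contacts to be made and on the link between C2 and O8: 25% into the stretch of the path in which the bonds change, the electronic energy at B3LYP-D3(BJ)/def2-SVP in the gas phase stands at 36.1 kcal/mol above the complex of the two partners; C5-C2 is 2.22 Å long (bond order 0.18), C3-O8 is 2.00 Å long (0.19), C2-O8 is 1.45 Å long (0.89).

How high is the top? The calculation gives a barrier of 47.8 kcal/mol in electronic energy above the complex of the two partners at B3LYP-D3(BJ)/def2-SVP in the gas phase. With the second functional on the same geometry the calculation gives a barrier of 48.9 kcal/mol in electronic energy above the complex of the two partners at ωB97M-V/def2-TZVP//B3LYP-D3(BJ)/def2-SVP in the gas phase. On the height, the blind forecast of 38.0 kcal/mol for the barrier in electronic energy above the complex of the two partners at B3LYP-D3(BJ)/def2-SVP in the gas phase came out 9.8 kcal/mol too low.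

And where on the path does that top lie? On the position, the blind forecast that the transition state would be central holds: judged by how far the bond changes have come, the transition state is central.

Do the formyl carbon's two bonds trade places one by one? On the sequence, the forecast that C5-C2 would change before C2-O8 along the path does not hold: along the path C2-O8 and C5-C2 change together. On the shape of the path, the forecast that the path would run in two stages does not hold: the path runs in one stage.

Go on to the product end and look at the same three distances again. There the calculation shows that 99% into the stretch of the path in which the bonds change, the electronic energy at B3LYP-D3(BJ)/def2-SVP in the gas phase stands at -4.3 kcal/mol above the complex of the two partners; C5-C2 is 1.53 Å long (bond order 0.97), C3-O8 is 1.37 Å long (1.04), C2-O8 is 2.39 Å long (0.03).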